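The structure is drawn as `CSCC[C@H](N[C:8](=O)[c:1]1ccc(C#Cc2cccnc2)[cH:6][c:10]1-[c:4]1[cH:2]ccc[c:5]1[CH3:9])C(=O)O`. The walk starts at the methyl group on sulfur, where a chain of methylene carbons leads to a stereocentre carrying a carboxylic acid and an amide nitrogen. That nitrogen is acylated through C8, and C8 sits on the ring carbon C1. The same benzene ring holds, para to C1, an alkyne that ends in a pyridine ring. Beside C1 stands C10, which is bonded to C4 of a second benzene ring, and this bond, C10-C4, is the moving part. The motion is a turn about the bond that joins two aromatic rings, through the plane. Next to the axis, C6 bears a hydrogen, C1 bears an acyl carbon, C2 bears a hydrogen and C5 bears a methyl group. Both energies and geometries come from OrbMol v2, which is a neural network potential.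

The forecaster reasoned that the amide and the methyl group, sitting on neighbouring ortho positions across the bond, would hold the rings well away from coplanarity at the start, with conjugation too weak to resist. The forecaster placed the twist a little short of perpendicular, judging that a residual overlap and a contact between the amide face and the other ring would favour that. This passage looked like the easier of the available ones, because the bulky groups avoid each other and meet separate partners, C8 against H2 and the methyl group against H6. It seemed to resemble the easier passage of a biphenyl with a methyl group on each ring, at opposite edges. The forecaster reasoned that the amide could help by turning towards perpendicular to its ring and presenting a thin face, while the methyl group geared its hydrogens away, both rings bent and the central bond stretched. Losing amide conjugation was judged cheap, because the amide already sat twisted at the start, and the side chain and the distant alkynyl pyridine were given almost no part. On these grounds the forecaster committed to a barrier just under that of the biphenyl passage.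

The account opens with the rings as they stand at the three points of the path. The angle between the two ring planes is about 70° before the turn, 3° at the transition state and about 60° after the turn. The guess for the twist at the start, 66°, lay about 4° too narrow. The potential approximates ωB97M-V with def2-TZVPD. The path then carries the acylated ring past the methylated ring. At the transition state C1 faces C2 and C6 faces C5. The dihedral angle C1-C10-C4-C5 measures 177° in the transition structure. On the edge where C1 faces C2, the closest contact at the transition state is C8···H2 at 2.06 Å, and at the transition state, where C6 meets C5, H6···H9 is down to 1.90 Å. C10-C4 is 1.49 Å before the turn, 1.51 Å at the saddle point and 1.49 Å after the turn. Before the turn the angle C10-C4-C5 is 121°, at the saddle point 125°, after the turn 122°. The group joined through C8-C1 turns as well. The energies come last. Gas-phase electronic energy is meant, measured from the first minimum. The turn about C10-C4 carries an 18.5 kcal/mol barrier. The path started from one initial conformer. The guess for the barrier, 17.0 kcal/mol, proved 1.5 kcal/mol too low. The end lies at 0.6 kcal/mol against the start, which counts as level. A second flat form, C1 beside C5, was left out.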